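`COc1ccc(-c2ccc(-[c:5]3[n:4][s:8][c:9](=O)[o:1]3)s2)cc1`

Two bonds have to break, C5-O1 and S8-C9, and two bonds gain order, C5-N4 and C9-O1, in this reaction: `COc1ccc(-c2ccc(-[c:5]3[n:4][s:8][c:9](=O)[o:1]3)s2)cc1>>COc1ccc(-c2ccc([C:5]#[N+:4][S-:8])s2)cc1.O=[C:9]=[O:1]`. As drawn, from left to right, this step is a loss of carbon dioxide from a 1,3,4-oxathiazol-2-one to a nitrile sulfide. The starting molecule is a chain of three rings. At one end stands a benzene ring with a methoxy group para to its link to the next ring. That next ring is a thiophene, joined to its two neighbours through the two carbons that flank its sulfur. The third ring has five members, and all of them carry labels: C5, N4, S8, C9 and O1, in that order around the ring. C5 is the ring atom that bears the thiophene, and its ring neighbours are N4 and O1. N4 has no substituent and is bonded to C5 and S8. S8 links N4 to C9. C9 is the carbonyl carbon: it bears an unlabelled oxygen as well as its ring neighbours S8 and O1. O1 closes the ring back to C5. Breaking C5-O1 and S8-C9 cuts this ring in two places and leaves two pieces, one with C5, N4 and S8 and one with C9, O1 and the carbonyl oxygen. In the larger product, C5 keeps the thiophene and has a triple bond to N4, which bears a formal positive charge, while S8 stands at the end of the chain with a formal negative charge. In the smaller product, C9 has double bonds to O1 and to the unlabelled oxygen.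

The geometries come from B3LYP-D3(BJ)/def2-SVP; the barriers, electronic energies in the gas phase, count from the reactant at its lowest located minimum. This step's barrier is 33.4 kcal/mol at B3LYP-D3(BJ)/def2-SVP and 32.7 kcal/mol at B3LYP-D3(BJ)/def2-TZVP: it moves by -0.7 kcal/mol. Over 170 steps of the class, computed alike, that change has a median of -0.6 kcal/mol; its middle eight tenths run from -1.0 kcal/mol to -0.3 kcal/mol: this step lies inside that span. A next step of this class computed alike: its barrier at B3LYP-D3(BJ)/def2-SVP plus the class's median, give or take 0.4 kcal/mol, is what to expect at B3LYP-D3(BJ)/def2-TZVP: it held in eight of ten or more of these steps. This step's own sum, 32.8 kcal/mol, misses its barrier at B3LYP-D3(BJ)/def2-TZVP by 0.1 kcal/mol: within the allowance; with nothing added the two barriers lie 0.7 kcal/mol apart; this step is one of the 170 steps counted. With the geometries unchanged, a better level, ωB97M-V/def2-TZVP, gives this step a barrier of 41.3 kcal/mol.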